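Begin with the groups you can read off the drawing: an acetyl group on one side of a nitrogen, and on the other a carbon that carries two methyl groups and a hydroperoxy group, all of it in the left side of `C[C:9](=O)[NH:2][C:3](C)(C)[O:6]O>>C[C:3](C)=[NH:2].C[C:9](=O)[O:6]O`. This step is classed by the bonds that change in it: a carbon-oxygen bond forms, a carbon-nitrogen bond breaks, a carbon-oxygen bond breaks and a carbon-nitrogen single bond becomes a double bond; the other members are steps that start from one molecule, taken from two public data sets and computed anew, that share this pattern. Of a structure only the changing bonds, and which of them have an atom in common, decide on membership; 10 non-hydrogen atoms is the largest member's size. What is the reactant, then? It is a single molecule, an amide whose nitrogen N2 bears one hydrogen and links the carbonyl carbon C9 to C3. C9 carries the carbonyl oxygen and a methyl group. C3 carries two methyl groups and O6, and O6 bears the hydroxyl group of the hydroperoxide. Which bonds change? C9-O6 forms, between the carbonyl carbon and the oxygen bonded to C3. N2-C9 breaks. C3-O6 breaks. C3-N2 rises to a double bond. At the saddle point C9, N2, C3 and O6 form a ring of four atoms. What comes out? You get two molecules. One is `C[C:3](C)=[NH:2]`, the imine of acetone, where C3 now bears N2 by a double bond. The other is `C[C:9](=O)[O:6]O`, peracetic acid, where C9 now bears O6. The two barriers told here count from the minimum at the reactant end of the path; in this class one molecule passes through the saddle point; all at B3LYP-D3(BJ)/def2-SVP in the gas phase, the geometries and harmonic frequencies too. Vibrations keep half a quantum each even at absolute zero: the zero-point energy; its change on the way to the saddle point goes into the barrier. In electronic energy the barrier is 46.7 kcal/mol, with zero-point energy 44.9 kcal/mol: this step's correction comes to -1.8 kcal/mol. In the 134 steps counted for this class the median correction is -3.2 kcal/mol, four in five from -4.0 kcal/mol to -2.3 kcal/mol; this step's correction lies over that range. To estimate a further step of this class, take 3.2 kcal/mol off its electronic barrier and expect to be within 0.9 kcal/mol, as for at least four in five counted steps. 46.7 kcal/mol less 3.2 kcal/mol leaves 43.5 kcal/mol; computed: 44.9 kcal/mol; the gap, 1.4 kcal/mol, lies outside the margin.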